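Which groups sit on the reacting atoms? The reaction as drawn is `N#Cc1ccc[c:9]([CH-:2][O:7][CH2:5][CH:6]=[CH2:4])c1>>N#Cc1ccc[c:9]([C@@H:2]([CH2:4][CH:6]=[CH2:5])[O-:7])c1`. On the left, C2 carries the formal negative charge, one hydrogen, the benzene ring through C9, and the ether oxygen O7. The cyano group stands meta to C9 on that ring, and none of its bonds is drawn to change. O7 leads on to the methylene carbon C5, then to C6, and C6 is joined by a double bond to the terminal methylene carbon C4. On the right, the formal negative charge rests on O7, and the three-carbon chain is attached to C2 through C4.

Which bonds must change to get from one side to the other? C4-C2 forms. C5-O7 breaks. C6-C5 rises to a double bond, and C4-C6 drops to a single bond. The step drawn here, read from left to right, is a [2,3]-Wittig rearrangement.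

What must be known beyond the drawing? Two things are open: how high is the barrier, and how far does the number differ from level to level? The saddle point and the minima on both sides were optimised at B3LYP-D3(BJ)/def2-SVP, and every other level is a single point on those geometries. Unless something else is named, an energy here is an electronic energy at B3LYP-D3(BJ)/def2-SVP in the gas phase and a barrier is counted from the reactant at its lowest located minimum.

In the calculation, the step has to cross a 6.8 kcal/mol barrier in electronic energy above the reactant at its lowest located minimum at B3LYP-D3(BJ)/def2-SVP in the gas phase. Does that figure stay put when the level is changed? One single point on the same structures brings a 7.7 kcal/mol barrier in electronic energy above the reactant at its lowest located minimum at B3LYP/6-31G(d)//B3LYP-D3(BJ)/def2-SVP in the gas phase. A second brings an 8.2 kcal/mol barrier in electronic energy above the reactant at its lowest located minimum at B3LYP/def2-SVP//B3LYP-D3(BJ)/def2-SVP in the gas phase. A third brings a 9.0 kcal/mol barrier in electronic energy above the reactant at its lowest located minimum at PBE0-D3(BJ)/def2-SVP//B3LYP-D3(BJ)/def2-SVP in the gas phase. Two levels remain. One of them returns a 13.0 kcal/mol barrier in electronic energy above the reactant at its lowest located minimum at ωB97M-V/def2-TZVP//B3LYP-D3(BJ)/def2-SVP in the gas phase. The other returns an 11.5 kcal/mol barrier in electronic energy above the reactant at its lowest located minimum at ωB97X-D/6-311+G(d,p)//B3LYP-D3(BJ)/def2-SVP in the gas phase.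

Where does `C=CC[C@@H]([O-])c1cccc(C#N)c1` lie relative to `C=CCO[CH-]c1cccc(C#N)c1`? The step comes with a -17.2 kcal/mol reaction energy in electronic energy between the reactant and the product, each at its lowest located minimum at B3LYP-D3(BJ)/def2-SVP in the gas phase. Next come a -18.6 kcal/mol reaction energy in electronic energy between the reactant and the product, each at its lowest located minimum at B3LYP/6-31G(d)//B3LYP-D3(BJ)/def2-SVP in the gas phase and a -16.2 kcal/mol reaction energy in electronic energy between the reactant and the product, each at its lowest located minimum at B3LYP/def2-SVP//B3LYP-D3(BJ)/def2-SVP in the gas phase. Then stands a -18.0 kcal/mol reaction energy in electronic energy between the reactant and the product, each at its lowest located minimum at PBE0-D3(BJ)/def2-SVP//B3LYP-D3(BJ)/def2-SVP in the gas phase. The remaining two entries are a -22.0 kcal/mol reaction energy in electronic energy between the reactant and the product, each at its lowest located minimum at ωB97M-V/def2-TZVP//B3LYP-D3(BJ)/def2-SVP in the gas phase and a -23.7 kcal/mol reaction energy in electronic energy between the reactant and the product, each at its lowest located minimum at ωB97X-D/6-311+G(d,p)//B3LYP-D3(BJ)/def2-SVP in the gas phase.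

How large is each shift of the barrier against the level of the geometries? For the first single point, going from B3LYP-D3(BJ)/def2-SVP to B3LYP/6-31G(d)//B3LYP-D3(BJ)/def2-SVP, in electronic energy in the gas phase, moves the barrier, counted from the reactant at its lowest located minimum, by 0.9 kcal/mol: the two values count as about the same. For the second, going from B3LYP-D3(BJ)/def2-SVP to B3LYP/def2-SVP//B3LYP-D3(BJ)/def2-SVP, in electronic energy in the gas phase, raises the barrier, counted from the reactant at its lowest located minimum, by 1.4 kcal/mol. For the third, going from B3LYP-D3(BJ)/def2-SVP to PBE0-D3(BJ)/def2-SVP//B3LYP-D3(BJ)/def2-SVP, in electronic energy in the gas phase, raises the barrier, counted from the reactant at its lowest located minimum, by 2.2 kcal/mol. For the fourth, going from B3LYP-D3(BJ)/def2-SVP to ωB97M-V/def2-TZVP//B3LYP-D3(BJ)/def2-SVP, in electronic energy in the gas phase, raises the barrier, counted from the reactant at its lowest located minimum, by 6.2 kcal/mol. And for the last, going from B3LYP-D3(BJ)/def2-SVP to ωB97X-D/6-311+G(d,p)//B3LYP-D3(BJ)/def2-SVP, in electronic energy in the gas phase, raises the barrier, counted from the reactant at its lowest located minimum, by 4.7 kcal/mol.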